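`C/[CH:2]=[CH:1]/[CH:5]=[CH:7]/Cl.c1cncc(C[CH:9]=[O:4])c1`

Two bonds have to be made in this step, C2-C9 and C7-O4, and here is the reaction as drawn: `C/[CH:2]=[CH:1]/[CH:5]=[CH:7]/Cl.c1cncc(C[CH:9]=[O:4])c1>>C[C@H:2]1[CH:1]=[CH:5][C@@H:7](Cl)[O:4][C@H:9]1Cc1cccnc1`. Which bonds have to be broken? Going by the drawing, none outright, but look at what happens to the double bonds. C9-O4 drops to a single bond, and so do C2-C1 and C5-C7, while C1-C5 rises to a double bond. Now walk round the new ring in the product: C2, C1, C5, C7, O4 and C9, six atoms in all. As drawn, from left to right, this step is a hetero-Diels-Alder reaction of a diene with a heterodienophile.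

Where was the geometry found? The saddle point and the minima on both sides were optimised at B3LYP-D3(BJ)/def2-SVP in gas phase, and every other level you meet here is a single point on those geometries. At that saddle point the reacting atoms form a ring of six atoms, and the shape is endo. Now put the open questions to yourself. How high is the barrier at each level? How far does the number differ from one level to another? And what is the reaction energy at each of them?

One convention comes before any number: unless something else is named, an energy here is an electronic energy at B3LYP-D3(BJ)/def2-SVP in the gas phase and a barrier is counted from the separated molecules.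

Let us take the shifts from the geometry's own level. Begin with the two levels that share one basis set. With B3LYP-D3(BJ)/def2-SVP as the reference, M06-2X/6-311+G(d,p)//B3LYP-D3(BJ)/def2-SVP gives a barrier, counted from the separated molecules, that is 3.9 kcal/mol higher, in electronic energy in the gas phase. For the second of those two, with B3LYP-D3(BJ)/def2-SVP as the reference, ωB97X-D/6-311+G(d,p)//B3LYP-D3(BJ)/def2-SVP gives a barrier, counted from the separated molecules, that is 4.9 kcal/mol higher, in electronic energy in the gas phase. The remaining level has a basis set of its own, and with B3LYP-D3(BJ)/def2-SVP as the reference, ωB97M-V/def2-TZVP//B3LYP-D3(BJ)/def2-SVP gives a barrier, counted from the separated molecules, that is 5.9 kcal/mol higher, in electronic energy in the gas phase.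

And the barriers themselves? The geometry's own level gives you a barrier that comes to 15.9 kcal/mol above the separated molecules, in electronic energy at B3LYP-D3(BJ)/def2-SVP in the gas phase. Taking the levels in the same order, you find a barrier that comes to 19.8 kcal/mol above the separated molecules, in electronic energy at M06-2X/6-311+G(d,p)//B3LYP-D3(BJ)/def2-SVP in the gas phase. The next level yields a barrier that comes to 20.8 kcal/mol above the separated molecules, in electronic energy at ωB97X-D/6-311+G(d,p)//B3LYP-D3(BJ)/def2-SVP in the gas phase. The last one gives a barrier that comes to 21.8 kcal/mol above the separated molecules, in electronic energy at ωB97M-V/def2-TZVP//B3LYP-D3(BJ)/def2-SVP in the gas phase.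

What about the two ends of the step? Here the calculation gives a reaction energy that comes to -28.8 kcal/mol between the separate, relaxed molecules of the two sides, in electronic energy at B3LYP-D3(BJ)/def2-SVP in the gas phase. In the same order of levels, you then read a reaction energy that comes to -29.7 kcal/mol between the separate, relaxed molecules of the two sides, in electronic energy at M06-2X/6-311+G(d,p)//B3LYP-D3(BJ)/def2-SVP in the gas phase. Next stands a reaction energy that comes to -28.1 kcal/mol between the separate, relaxed molecules of the two sides, in electronic energy at ωB97X-D/6-311+G(d,p)//B3LYP-D3(BJ)/def2-SVP in the gas phase. The last entry is a reaction energy that comes to -27.7 kcal/mol between the separate, relaxed molecules of the two sides, in electronic energy at ωB97M-V/def2-TZVP//B3LYP-D3(BJ)/def2-SVP in the gas phase.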